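`COC(=O)[C@:6]12[C@@H](C)[C@H](SC)[C@H:7]([CH:1]=[CH:9]1)[O:4][C:3]2=O>>COC(=O)[C:6]1=[CH:9][CH:1]=[CH:7][C@@H](SC)[C@@H]1C.O=[C:3]=[O:4]`

`COC(=O)[C@@:6]12[C@H](C)[C@@H]([N+](=O)[O-])[C@@H:7]([CH:1]=[CH:9]1)[O:4][C:3]2=O>>COC(=O)[C:6]1=[CH:9][CH:1]=[CH:7][C@H]([N+](=O)[O-])[C@H]1C.O=[C:3]=[O:4]`

Taken from left to right as drawn, each of the two reactions is a retro-Diels-Alder loss of carbon dioxide from the bicyclic adduct of a 2-pyrone and an alkene.

Same in both: the labelled atoms and how they are joined on the left. In the methylthio member and the nitro member alike, the left-hand side is one bicyclic adduct with C6 and C7 as bridgeheads. Three bridges join them: the double bond C9-C1; the pair C3 and O4, where C3 is bonded to C6 and carries a carbonyl oxygen and O4 is bonded to C7; and a pair of saturated ring carbons, the one on C6 carrying a methyl group. C6 also carries the methyl ester group. The right-hand side is two molecules: carbon dioxide, made of C3 with O4 and the carbonyl oxygen, and a ring of six carbons with two double bonds. C6-C3 breaks, and C7-O4 breaks. C6-C9 rises to a double bond, C1-C7 rises to a double bond, and O4-C3 rises to a double bond. C9-C1 drops to a single bond. The one changed group is methylthio in the methylthio member and nitro in the nitro member. On the left it sits on the saturated ring carbon bonded to C7, next to that bridgehead, and the methyl-bearing carbon lies between it and C6. On the right it stays on that carbon, now a ring neighbour of the double bond C1-C7.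

Two reaction energies within 1.0 kcal/mol of each other are too close to call; otherwise the more negative one is named as the lower; the same structures, those optimised at B3LYP-D3(BJ)/def2-SVP, are used at both levels; both reaction energies are defined alike: the difference between the separate, relaxed molecules of the two sides, with the left-hand side subtracted; the four reaction energies are electronic energies, computed for the gas phase.

At B3LYP/def2-SVP, -18.7 kcal/mol is computed as the reaction energy of the methylthio member, -18.6 kcal/mol as that of the nitro member: too close to call, the difference being 0.1 kcal/mol.

At B3LYP-D3(BJ)/def2-SVP the reaction energy of the methylthio member is -13.1 kcal/mol and that of the nitro member -11.3 kcal/mol; the difference comes to 1.8 kcal/mol, and the lower value belongs to the methylthio member.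

Subtracting the methylthio member's reaction energy from the nitro member's gives the energy of a formal exchange: the nitro member's reaction forwards, the methylthio member's backwards.

Putting B3LYP-D3(BJ)/def2-SVP in place of B3LYP/def2-SVP shifts the methylthio member's reaction energy by +5.6 kcal/mol and the nitro member's by +7.3 kcal/mol; the difference reads +0.1 kcal/mol at B3LYP/def2-SVP and +1.8 kcal/mol at B3LYP-D3(BJ)/def2-SVP and so changes by 1.7 kcal/mol.

For this class the count runs over 115 pairs, which draw on 117 reactions: this change of level shifts a reaction energy by 6.0 kcal/mol and the difference within a pair by 0.2 kcal/mol, median sizes; in eight pairs out of ten the difference changes by at most 0.6 kcal/mol; a lower member is named at B3LYP/def2-SVP in 59 pairs; at B3LYP-D3(BJ)/def2-SVP that member stays lower in 47, gives way in none, and the call is too close in 12; this pair is one of the pairs counted for the class.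

If a further pair from the class is to be judged, no correction is applied: the difference at B3LYP/def2-SVP is taken over at B3LYP-D3(BJ)/def2-SVP, and eight times out of ten that misses by 0.6 kcal/mol or less; in 47 of the 59 ranked pairs the lower member stays the same; a difference changes by 0.2 kcal/mol in the median, a reaction energy on its own shifts by 6.0 kcal/mol: at least twice as much; agreement between the two settings is counted; the accuracy of either level is a separate matter.

This pair's own difference changes by 1.7 kcal/mol between the two settings, outside the rule's 0.6 kcal/mol; at B3LYP/def2-SVP no lower member can be named, while at B3LYP-D3(BJ)/def2-SVP the methylthio member lies lower.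

How often such an estimate holds was counted on some computed cases of the class; for further cases it may hold less often.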